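Read the groups off the drawing: `C[C:9](C)=[C:4]=O.CC(C)[C:7](C)=[C:2]=O>>CC(C)[C@:7]1(C)[C:4](=O)[C:9](C)(C)[C:2]1=O`. Two methyl groups sit on C9, and C7 carries a methyl group and an isopropyl group. The step drawn here, read from left to right, is a [2+2] cycloaddition of two ketenes to a cyclobutane-1,3-dione. What are the two molecules on the left? One is the ketene with the two methyl groups: C9 is doubly bonded to C4, and C4 is doubly bonded to an oxygen. The other is the ketene with the methyl and isopropyl groups, where C7 is doubly bonded to C2 and C2 is doubly bonded to an oxygen. And on the right? One molecule stands there, with a four-membered ring of carbon atoms. Which bonds are new? C9-C2 forms between the two ketenes, and C4-C7 forms between them as well. Each new bond joins the alkyl-bearing carbon of one ketene to the oxygen-bearing carbon of the other. Which bonds give something up? C9-C4 drops to a single bond, and C7-C2 drops to a single bond. In the ring, C4 and C2 each bear one oxygen, and each of them stands between C7 and C9. A reaction energy is the difference between the separate, relaxed molecules of the two sides; the geometries come from B3LYP-D3(BJ)/def2-SVP and stay the same at both levels; electronic energies in the gas phase are used throughout. This step's reaction energy reads -24.8 kcal/mol at B3LYP/def2-SVP and -33.7 kcal/mol at B3LYP-D3(BJ)/def2-SVP; that is a shift of -8.9 kcal/mol. Among the 52 steps counted for this class, the median shift is -7.3 kcal/mol, with eight of ten between -7.9 kcal/mol and -5.2 kcal/mol; not among those counted, this step lies under that span. For a further step of this class, take 7.3 kcal/mol off its reaction energy at B3LYP/def2-SVP to estimate the one at B3LYP-D3(BJ)/def2-SVP, usually to within 2.1 kcal/mol, as far as that span reaches from the median; it is the shift's spread that the margin measures: how near either level comes to the true value is another matter. On this step: -24.8 kcal/mol less 7.3 kcal/mol gives -32.1 kcal/mol; the value computed at B3LYP-D3(BJ)/def2-SVP is -33.7 kcal/mol; the difference, 1.6 kcal/mol, is inside the margin; since the margin is the span's longer side, a step beyond the end nearer the median can still lie inside it.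

How often such an estimate holds was counted on some computed cases of the class; for further cases it may hold less often.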